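The bonds to make and to break, by atom label, stand in this drawing: `[CH:8]#[N+:7][NH-:2].CS(=O)(=O)/[CH:6]=[CH:9]/C>>CS(=O)(=O)[C@H:6]1[CH:8]=[N:7][NH:2][C@@H:9]1C`. The step drawn here, read from left to right, is a 1,3-dipolar cycloaddition of a nitrile imine to an alkene. The left side holds two small molecules. The first is a chain of three heavy atoms: C8 carries one hydrogen and a triple bond to N7, N7 carries a formal plus charge, and N2, with one hydrogen of its own, carries a formal minus charge. The second is a trans alkene with its double bond between C6 and C9. C6 bears one hydrogen and a methylsulfonyl group, whose sulfur holds two oxygens and a methyl group; C9 bears one hydrogen and a methyl group. The new bonds are C8-C6 and N2-C9. C6-C9 drops to a single bond. C8-N7 drops to a double bond. No atom or group leaves either molecule. The right side is one molecule with no formal charges, a five-membered ring that runs C6, C8, N7, N2, C9 and back to C6. C6 has four different neighbours: sulfur, C8, C9 and a hydrogen. C9 has N2, C6, a methyl carbon and a hydrogen. Both carbons are drawn as stereocentres. The energies are electronic, in the gas phase; both levels are run on one set of geometries, from B3LYP-D3(BJ)/def2-SVP; a reaction energy is the difference between the separate, relaxed molecules of the two sides. The reaction energy of this step is -59.5 kcal/mol at B3LYP/def2-SVP, -67.4 kcal/mol at B3LYP-D3(BJ)/def2-SVP, a shift of -7.9 kcal/mol. Over 323 counted steps of this class, the median shift is -7.1 kcal/mol, with eight of ten between -9.2 kcal/mol and -5.6 kcal/mol; this step, one of those counted, lies inside that span. With a further step of this class in hand, take 7.1 kcal/mol off its reaction energy at B3LYP/def2-SVP to estimate the one at B3LYP-D3(BJ)/def2-SVP, with a margin of 2.1 kcal/mol, that span's farthest reach from its median; it is the shift's spread that the margin measures: how near either level comes to the true value is another matter. On this step: -59.5 kcal/mol less 7.1 kcal/mol gives -66.6 kcal/mol, against -67.4 kcal/mol at B3LYP-D3(BJ)/def2-SVP, 0.8 kcal/mol away, inside the margin.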